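What changes at the named atoms in `C[C:5](=[O:2])/[CH:7]=[C:1](/c1ccoc1)[CH3:3]>>C/[C:5]([OH:2])=[CH:7]/[C:1](c1ccoc1)=[CH2:3]`, and where does this step's barrier stand within its class?

H3-O2 has to be made and H3-C3 has to be broken, as H3 passes from C3 to O2. As drawn, from left to right, this step is a [1,5] sigmatropic shift of hydrogen from a methyl group, cis to the carbonyl group, to the oxygen of an enone or enal, giving a dienol.

The reactant `C[C:5](=[O:2])/[CH:7]=[C:1](\[CH3:3])c1ccoc1` is a methyl ketone: C5 carries a methyl group, the carbonyl oxygen O2 and the carbon C7, which bears one hydrogen. C7 is double-bonded to C1. C1 carries the methyl carbon C3, which holds H3, and a furan ring, a five-membered ring of four carbons and one oxygen, bonded to C1 through a ring carbon one atom removed from the ring oxygen. The product `[CH2:3]=[C:1](/[CH:7]=[C:5](/C)[OH:2])c1ccoc1` is the dienol. O2 carries the former H3 as a hydroxyl group on C5, and C3 is a methylene end on C1. C3-C1 rises to a double bond and C7-C5 rises to a double bond. C1-C7 drops to a single bond, and C5-O2 drops to a single bond. The diene chain of the product runs C3, C1, C7, C5, with the hydroxyl oxygen at C5 and the furan ring at C1.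

Nothing was optimised in a solvent model: the gas-phase geometries are kept, and the energy in such a model is computed on them as they are; the barriers told here are electronic energies, all at B3LYP-D3(BJ)/def2-SVP; every barrier is taken from the reactant at its lowest located minimum. This step's barrier stands at 27.7 kcal/mol in the gas phase and at 29.1 kcal/mol in a conductor-like polarizable continuum model of acetonitrile; that makes a shift of +1.4 kcal/mol. Taking the 169 counted steps of the class together, eight of ten shifts lie from +0.7 kcal/mol to +1.5 kcal/mol, around a median of +1.1 kcal/mol; this step, itself counted, lies within that span. Should a further step of the class come up, the estimate of the barrier in the conductor-like model of acetonitrile is the value in the gas phase plus 1.1 kcal/mol; the margin that goes with the estimate is 0.4 kcal/mol, the farthest that the span runs from its median; the margin speaks of the shift alone and leaves open whether the continuum model is right. This step's barrier by the rule is 27.7 kcal/mol plus 1.1 kcal/mol, which is 28.8 kcal/mol, while the conductor-like model of acetonitrile gives 29.1 kcal/mol; the two lie 0.3 kcal/mol apart, inside the margin; with nothing added the gap would be 1.4 kcal/mol.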